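On one ketene, `CC(Cl)=[C:7]=[O:6]`, a methyl group and a chlorine atom share the terminal carbon, which stands directly next to the central carbon C7 and two bonds from the oxygen O6. On the other ketene, `CC[C:1](C)=[C:8]=O`, a methyl group and an ethyl group share the terminal carbon C1, directly next to the central carbon C8, which carries an unlabelled oxygen. Neither terminal carbon bears a hydrogen. The step as drawn is `CC(Cl)=[C:7]=[O:6].CC[C:1](C)=[C:8]=O>>CC[C@@:1]1(C)/[C:7](=C(/C)Cl)[O:6][C:8]1=O`. Each ketene is a cumulated system, its central carbon having one double bond to carbon and one double bond to oxygen, and four such double bonds are therefore present at the start. Two of them remain as drawn: the double bond from C7 to the carbon bearing methyl and chlorine, and the double bond from C8 to its unlabelled oxygen. The remaining two are the ones that change: C1-C8 drops to a single bond, and C7-O6 drops to a single bond. Two new bonds appear. C1-C7 forms between the terminal carbon of the ethyl-bearing ketene and the central carbon of the chlorine-bearing ketene, and C8-O6 forms between the central carbon of the ethyl-bearing ketene and the oxygen of its partner. The product, `CC[C@:1]1(C)[C:8](=O)[O:6]/[C:7]1=C(\C)Cl`, holds a four-membered ring with one oxygen in it. That ring runs from C1 to C7, on to O6, on to C8 and back to C1. C8 is now a lactone carbonyl carbon, joined to O6 and still double-bonded to its own oxygen. The carbon bearing methyl and chlorine stands outside the ring, attached to C7 by its double bond. C1 carries four different groups as drawn: the methyl group, the ethyl group, C7 and C8. No bond to chlorine, to a methyl group or to the ethyl group changes in this step. How high is the barrier on the way to this product?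

Energies are electronic, at B3LYP-D3(BJ)/def2-SVP; the barrier is counted from the complex of the two partners; each number in a solvent rests on single points at the gas-phase geometries and is set against the gas phase; 0.5 kcal/mol or less counts as about the same. The calculation assigns this step a barrier of 19.0 kcal/mol in the gas phase. With the conductor-like model, acetonitrile lowers the barrier by 5.8 kcal/mol; toluene lowers it by 3.1 kcal/mol. With SMD, acetonitrile lowers the barrier by 5.8 kcal/mol; toluene lowers it by 2.6 kcal/mol. Which of the two continuum models is used, the conductor-like one or SMD, moves the barrier by no more than 0.5 kcal/mol for either solvent. Charges are IAO charges. The labelled atoms are C1 and C8, the terminal and central carbons of the ethyl-bearing ketene, and C7 and O6, the central carbon and the oxygen of the chlorine-bearing ketene; at them C1-C7 forms, C8-O6 forms, C1-C8 drops to a single bond and C7-O6 drops to a single bond. At the transition state the labelled atoms bear 0.11 e more charge, signs aside, than at the reactant end of the path. In every 100 steps computed alike whose labelled atoms bear over 0.10 e more charge, signs aside, at the transition state, acetonitrile in the conductor-like model lowers the barrier in 64, raises it in 16 and leaves it about the same in 20: this step belongs to the 64 with the lower barrier; in SMD acetonitrile lowers this step's barrier.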